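I start where the forecaster started. It could see the drawn structures, the bonds that change, the level and the medium. It could see no number of the calculation. I write the step down before anything else: `C[C:3]([CH3:6])=[C:4](C)[C:8](C(F)(F)F)=[O:7]>>C[C:3](=[CH2:6])/[C:4](C)=[C:8](/C(F)(F)F)[OH:7]`.

I read the atoms off. C6 is a methyl carbon on C3. C3 is drawn double to C4, and C4 is joined to C8. C8 is drawn double to O7 and carries the trifluoromethyl group. H6 moves from C6 to O7, so H6-C6 breaks and H6-O7 forms. As drawn, C6-C3 and C4-C8 rise to a double bond. C3-C4 and C8-O7 drop to a single bond.

As drawn, from left to right, this step is a [1,5] sigmatropic shift of hydrogen from a methyl group, cis to the carbonyl group, to the oxygen of an enone or enal, giving a dienol.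

What can a forecast make of this much? The forecaster reasoned that the barrier would come from stretching a carbon-hydrogen bond of a methyl group. It mistakenly thought that group would be acidic in no ordinary sense, though the γ-methyl of an enone is enolisable, like the α position of a ketone. It expected the new oxygen-hydrogen bond to pay back part of that cost. The forecaster reasoned that the trifluoromethyl group would make O7 a weaker base. It also expected that group to favour the enol form. It judged that the product would lie less far uphill than in an unfluorinated analogue, and that this should lower the barrier somewhat. It thought the migration of a methyl hydrogen to a carbonyl oxygen would be costly all the same. From these costs the forecaster inferred a figure for the barrier.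

It expected the dienol to lie above the ketone in energy. It inferred that the transition state should be displaced toward the product. The breaking carbon-hydrogen bond should be stretched there, and the forming oxygen-hydrogen bond should be short already. It guessed a length for each of the two bonds. The forecaster concluded that the transition state would be late.

Now I leave the forecast and go to the calculation. I fix the convention once. Energies are given in electronic energy with zero-point energy at ωB97M-V/def2-TZVP//B3LYP-D3(BJ)/def2-SVP in the gas phase and a barrier is counted from the reactant at its lowest located minimum, unless something else is named.

I take the height of the step now. In the calculation, on the geometries optimised at B3LYP-D3(BJ)/def2-SVP, the saddle point's and those of the minima on both sides, the barrier in electronic energy with zero-point energy above the reactant at its lowest located minimum in the gas phase comes to 23.2 kcal/mol at B3LYP-D3(BJ)/def2-SVP, 24.6 kcal/mol at B3LYP-D3(BJ)/def2-TZVP, 26.5 kcal/mol at ωB97X-D/6-311+G(d,p), 26.2 kcal/mol at ωB97X-D/def2-TZVP and 26.4 kcal/mol at ωB97M-V/def2-TZVP. The blind forecast of 36.0 kcal/mol for the barrier in electronic energy with zero-point energy above the reactant at its lowest located minimum at ωB97M-V/def2-TZVP//B3LYP-D3(BJ)/def2-SVP in the gas phase turned out 9.6 kcal/mol too high.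

I commit to the energy of the whole step next. From end to end the calculation finds an 8.4 kcal/mol reaction energy in electronic energy with zero-point energy between the reactant and the product, each at its lowest located minimum at ωB97M-V/def2-TZVP//B3LYP-D3(BJ)/def2-SVP in the gas phase.

Now the saddle point itself. It has a single imaginary frequency of 1750i cm-1. I ask which atoms carry that motion. Of the stretching of the two forming and breaking bonds in the imaginary mode, H6-O7 makes up 55%.

I go to the carbon side. The path opens with H6-C6 measuring 1.10 Å at the reactant end of the path. The optimised saddle point has H6-C6 measuring 1.38 Å at the transition state. The forecast of 1.40 Å for H6-C6 turned out 0.02 Å too long, which counts as a hit.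

I cross to the oxygen side and work from the far end. The path closes with H6-O7 measuring 0.97 Å at the product end of the path. The saddle point has H6-O7 measuring 1.24 Å at the transition state. The forecast of 1.22 Å for H6-O7 turned out 0.02 Å too short, which counts as a hit.

One question remains: where on the path does the saddle point stand? I need bond orders for that. By bond order is meant the Wiberg bond order in the IAO basis, by charge the IAO charge, at B3LYP-D3(BJ)/def2-SVP.

The two bonds to the moving atom show an H6-C6 bond order of 0.43 at the transition state and an H6-O7 bond order of 0.42. The carbon frame shows a C6-C3 bond order of 1.39, a C4-C8 bond order of 1.40 and a C3-C4 bond order of 1.32. The oxygen end shows a C8-O7 bond order of 1.39.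

I turn those orders into progress. H6-C6 has made 56% of its change in bond order, and H6-O7 has made 51% of its change in bond order. H6-C6 and H6-O7 are about equally far along at the transition state, with a synchronicity of 0.96 at the transition state. On average the two forming and breaking bonds stand at 53% of their change in bond order at the transition state. The blind forecast that the transition state would be late does not hold: the transition state is central.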